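Reading this as someone who makes molecules, I start where the forecaster started. It could see the drawn structures and the bonds that change, and it could see no calculated number. The step on the page is `[CH2:9](CCC[N:1](Cc1cc2c(c(Nc3cccc(c3Cl)-c3cc(O)ccc3)ns2)cc1)[C@@H](CO)C(=O)O)[Br:2]>>O=C(O)[C@@H]([N+:1]1(Cc2cc3c(cc2)c(Nc2c(Cl)c(-c4cc(O)ccc4)ccc2)ns3)[CH2:9]CCC1)CO.[Br-:2]`. The step is a displacement of bromide by an amine of the same chain, which closes a ring.

In the reactant, N1 carries three groups: a carbon bearing the carboxylic acid and a hydroxymethyl group, a benzylic methylene on the fused ring system, and a four-carbon chain that ends at C9, with Br2 on that carbon. N1-C9 forms and C9-Br2 breaks. The product ring has five members, with a formal positive charge on its nitrogen, and bromide stands beside it as an anion.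

The forecaster reasoned that a cation and an anion would have to be pulled apart in the gas phase, with electrostatics alone to hold the bromide. It concluded that the transition state would be late. Bromide should leave readily, and the weak carbon-bromine bond should help. The groups on N1 and the nearby carboxylic acid should make its attack somewhat weaker. The forecaster expected the acid proton and the neighbouring hydroxyl group to turn toward the departing bromide and bring the barrier down noticeably. The forecaster judged these effects against each other and named a figure for the barrier. It reasoned that C9-Br2 would be stretched well beyond its normal length. The forecaster thought the tether of the forming ring would keep N1-C9 from getting very short.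

The energies and geometries come from the neural network potential OrbMol v2. Values are gas-phase electronic energy, measured from the minimum at the start of the path.

How high is the climb? The calculation yields a barrier of 25.0 kcal/mol. The blind guess of 23.0 kcal/mol for the barrier lay 2.0 kcal/mol too low. Over the whole step there is a reaction energy that comes to -5.4 kcal/mol from the first minimum to the last, with the products together as an ion pair. One initial conformer lies behind the barrier.

Now the two bonds. Bond orders are Wiberg values, by GFN2-xTB. For the bond that breaks, the optimised structures have C9-Br2 measuring 1.96 Å in the path's first minimum. Next comes C9-Br2 with a bond order of 0.55 at the transition state, beside a C9-Br2 distance of 2.51 Å at the transition state. The guess of 2.50 Å for C9-Br2 lay 0.01 Å too short.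

For the bond that forms, the reference is N1-C9 measuring 1.53 Å at the path's product end. The saddle point picture holds N1-C9 with a bond order of 0.30 at the saddle point, beside an N1-C9 length of 2.09 Å at the saddle point. The forecast of 2.08 Å for N1-C9 was 0.01 Å too short. By the bond orders, the transition state lies earlier than the late one that the forecaster expected. The potential imitates ωB97M-V/def2-TZVPD.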